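What has to be known before anything can be said about `C[CH:2](/[CH:5]=[N:7]\[CH:1](O)O)[CH3:3]>>C/[CH:2]=[CH:5]\[N:7]=[C:1](O)O.[CH4:3]`? The forecaster thought of a concerted fragmentation running through a ring of six atoms. The drawing supports a plain inventory. C1 carries two hydroxyl groups and H1, and it is bound to N7. N7 is double-bonded to C5, and C5 is joined to C2, which carries the methyl carbon C3 and a second methyl group. C3-H1 forms, while C1-H1 and C2-C3 break. C1-N7 rises to a double bond, C5-N7 drops to a single bond, and C2-C5 rises to a double bond. Methane leaves.

What might that cost? The forecaster reasoned that a fragmentation of this kind should be expensive. A strong carbon-carbon bond and a carbon-hydrogen bond would both be cut while the new pi bonds would be only partly built at the saddle point. Methane should also be a poor species to expel, since its carbon would gain no pi stabilization. The two hydroxyl groups on C1 were expected to support the developing carbon-nitrogen double bond. Conjugation in the product should lower the endpoint. The forecaster judged that the barrier should lie between a typical pericyclic rearrangement and a homolytic bond cleavage.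

And the geometry? The forecaster assumed that hydrogen transfer between two carbons in this ring should be roughly symmetric in its lengths. It reasoned that H1 would stay a little closer to C1 than to C3. The forecaster concluded from a roughly midway hydrogen that the transition state would be central.

The height of the climb is the question to settle now. Barriers are counted from the minimum at the reactant end of the path; unless something else is named they are given in electronic energy, in the gas phase, at ωB97M-V/def2-TZVP//B3LYP-D3(BJ)/def2-SVP. The calculation gives a barrier of 87.5 kcal/mol in electronic energy above the minimum at the reactant end of the path at ωB97M-V/def2-TZVP//B3LYP-D3(BJ)/def2-SVP in the gas phase. The blind forecast of 60.0 kcal/mol for the barrier in electronic energy above the minimum at the reactant end of the path at ωB97M-V/def2-TZVP//B3LYP-D3(BJ)/def2-SVP in the gas phase was 27.5 kcal/mol too low.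

How do the two ends of the path compare? The balance of the step is a reaction energy in electronic energy between the minima at the two ends of the path at ωB97M-V/def2-TZVP//B3LYP-D3(BJ)/def2-SVP in the gas phase that comes to 0.4 kcal/mol.

Is there one saddle point between those ends? The optimised structure has a single imaginary frequency of 1353i cm-1, and along the path the bonds change in one stage. Which atoms carry the motion of that mode? Of the stretching of the three forming and breaking bonds in the imaginary mode, C3-H1 makes up 51%. For the bond that H1 leaves, of the stretching of the three forming and breaking bonds in the imaginary mode, C1-H1 makes up 48%. For the carbon-carbon bond, of the stretching of the three forming and breaking bonds in the imaginary mode, C2-C3 makes up 1%.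

Now the distances, one bond at a time. The bond that H1 leaves shows C1-H1 measuring 1.10 Å at the reactant end of the path and then C1-H1 measuring 1.30 Å at the transition state. The forecast of 1.38 Å for C1-H1 was 0.08 Å too long, which counts as a hit. On the receiving side, the computed path has C3-H1 measuring 1.10 Å at the product end of the path and C3-H1 measuring 1.46 Å at the transition state. The forecast of 1.45 Å for C3-H1 was 0.01 Å too short, which counts as a hit. Set side by side, C1-H1 at the transition state, 1.30 Å, is shorter than C3-H1, 1.46 Å. The carbon-carbon bond shows C2-C3 measuring 1.53 Å at the reactant end of the path and then C2-C3 measuring 2.33 Å at the transition state.

How much bonding remains at the saddle point? Here by bond order is meant the Wiberg bond order in the IAO basis, by charge the IAO charge, at B3LYP-D3(BJ)/def2-SVP. The three bonds that form or break show a bond order of 0.40 for C3-H1 at the transition state, a bond order of 0.52 for C1-H1 and a bond order of 0.41 for C2-C3. Along the chain from C1 to C2 stand a bond order of 1.23 for C1-N7, a bond order of 1.52 for C5-N7 and a bond order of 1.37 for C2-C5.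

What of the charges on the atoms at the centre of the transfer? The migrating atom shows a charge of 0.12 e on H1 at the reactant end of the path and a charge of 0.12 e on H1 at the transition state. Its origin shows a charge of 0.37 e on C1 at the reactant end of the path and a charge of 0.41 e on C1 at the transition state. Its destination shows a charge of -0.39 e on C3 at the reactant end of the path and a charge of -0.45 e on C3 at the transition state.

One question remains: how far has each bond come? C3-H1 stands at 41% of its change in bond order. C1-H1 stands at 43% of its change in bond order. C2-C3 stands at 60% of its change in bond order. On average the three forming and breaking bonds stand at 48% of their change in bond order. The blind forecast that the transition state would be central holds: this is a central transition state.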